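The cyclopropyl member is drawn as `C[C:7](C)=[CH:9][CH2:1][O:6][S@:3](=O)C1CC1>>C[C:7](C)([CH:9]=[CH2:1])[S:3](=O)(C1CC1)=[O:6]`, and the cyano member as `C[C:7](C)=[CH:9][CH2:1][O:6][S@:3](=O)C#N>>C[C:7](C)([CH:9]=[CH2:1])[S:3](=O)(C#N)=[O:6]`. Read from left to right, both reactions drawn here are of one class: each is a [2,3] rearrangement of an allyl sulfinate to an allyl sulfone.

The two members differ in one group, the one on S3: a three-membered carbon ring in the cyclopropyl member and a cyano group in the cyano member. S3 is a reacting atom, and the changed group stands directly on this atom, which gains a bond to carbon. The cyclopropyl ring and the cyano group keep all their own bonds as drawn. In each reactant, S3 carries this group, a doubly bonded oxygen and O6. O6 leads through the methylene carbon C1 to C9, and C9 is double-bonded to C7, which bears two methyl groups. In both reactions, C7-S3 forms and C1-O6 breaks. C9-C1 rises to a double bond, C7-C9 drops to a single bond, and O6-S3 rises to a double bond. At the transition state, C7, C9, C1, O6 and S3 form a ring of five atoms. In each product, S3 holds two doubly bonded oxygens, the group that came with it, and C7. C7 now bears the two methyl groups and a vinyl group built from C9 and C1, with C1 as its methylene end.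

All barriers here are electronic energies in the gas phase; the geometries come from B3LYP-D3(BJ)/def2-SVP for both levels; a gap is called only where it is larger than 1.0 kcal/mol; the two barriers have the same kind of zero: the reactant at its lowest located minimum. At B3LYP-D3(BJ)/def2-SVP, the cyclopropyl member has a barrier of 32.1 kcal/mol and the cyano member one of 34.8 kcal/mol; between the two lies a gap of 2.7 kcal/mol, the cyclopropyl member being the lower. For the cyclopropyl member the barrier at B3LYP-D3(BJ)/def2-TZVP is 26.5 kcal/mol, for the cyano member it is 27.3 kcal/mol: the two lie 0.8 kcal/mol apart, too close to call. With the change of level the cyclopropyl member's barrier moves by -5.6 kcal/mol and the cyano member's by -7.5 kcal/mol; with its sign, as the cyano member's barrier less the cyclopropyl member's, the gap reads +2.7 kcal/mol and then +0.8 kcal/mol: a move of 1.9 kcal/mol. Among 69 counted pairs that 54 reactions of the class form, a gap moves by 0.7 kcal/mol in the median where a barrier moves by 6.5 kcal/mol (sizes alone), and by 1.1 kcal/mol or less in eight pairs of ten; the order that is called at B3LYP-D3(BJ)/def2-SVP, in 43 pairs, stands at B3LYP-D3(BJ)/def2-TZVP in 33, is turned round in none and is too close to call in 10; this pair is one of those counted. As for a further pair of this class, the estimate of the gap at B3LYP-D3(BJ)/def2-TZVP is the gap at B3LYP-D3(BJ)/def2-SVP, to within 1.1 kcal/mol in eight cases of ten; the barriers themselves move at least twice as far: 6.5 kcal/mol in the median against 0.7 kcal/mol; what is counted is what the change of level does to a pair's gap, not the error of either level. Here the gap moves by 1.9 kcal/mol, which is beyond the allowance of 1.1 kcal/mol; and the order that is called at B3LYP-D3(BJ)/def2-SVP cannot be called at B3LYP-D3(BJ)/def2-TZVP.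

How often such an estimate holds was counted on some computed cases of the class; for further cases it may hold less often.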